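`C/[CH:6]=[C:7](C)\[N:3]=[C:4](\N)O`

Which bonds get made and broken between C4, C6, C7 and N3 here: `C/[CH:6]=[C:7](C)\[N:3]=[C:4](\N)O>>C[CH:6]1[C:4](N)(O)[N:3]=[C:7]1C`. This step is classed by the bonds that change in it: a carbon-carbon bond forms, a carbon-nitrogen single bond becomes a double bond, a carbon-carbon double bond becomes a single bond and a carbon-nitrogen double bond becomes a single bond; the other members are steps that start from one molecule, taken from a public data set and computed anew, that share this pattern. Membership goes by the changing bonds and by which of them share an atom, not by what else the molecule bears; the largest member has 10 non-hydrogen atoms.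

Reading the reactant along its chain: C6 carries a methyl group and a hydrogen and is double-bonded to C7. C7 carries a methyl group and is singly bonded to N3. N3 is double-bonded to C4, and C4 ends the chain with an amino group and a hydroxyl group. The reactant is one open-chain molecule, and the reacting atoms lie in a row, C6, C7, N3, C4, with a double bond on either side of the central single bond. The one bond to make joins the two ends of that row: C4-C6 forms. No bond breaks outright; the other three changes are changes of order. C7-C6 drops to a single bond, C7-N3 rises to a double bond and C4-N3 drops to a single bond. New in the product is a four-membered ring of C4, N3, C7 and C6. C4 now has four single bonds, to N3, C6, the amino group and the hydroxyl group, and C6 now bears C4, C7, its methyl group and its hydrogen.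

Geometries from B3LYP-D3(BJ)/def2-SVP; on them electronic energies in the gas phase, barriers from the minimum at the reactant end of the path. From B3LYP/def2-SVP to B3LYP-D3(BJ)/def2-SVP this step's barrier goes from 52.3 kcal/mol to 52.1 kcal/mol: by -0.2 kcal/mol. Eight of ten of the 289 steps of its class computed alike show a move between -0.8 kcal/mol and +0.1 kcal/mol, with a median of -0.3 kcal/mol: this step lies inside that span. A small median move, -0.3 kcal/mol: the allowance is what to mind; the barrier at B3LYP-D3(BJ)/def2-SVP of a next step computed alike is estimated by its barrier at B3LYP/def2-SVP with the class's median added, give or take 0.5 kcal/mol: eight of ten or more of the counted steps lay inside. This step's own barriers, 52.3 kcal/mol at B3LYP/def2-SVP and 52.1 kcal/mol at B3LYP-D3(BJ)/def2-SVP, differ by 0.2 kcal/mol; adding the median gives 52.0 kcal/mol and leaves 0.1 kcal/mol: within the allowance. This step belongs to the 289 steps counted.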